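A: Take the ring of six reacting atoms at the saddle point of `CCC/[CH:3]=[CH:9]/[CH2:1][O:8][C:4](C(Cl)(Cl)Cl)=[NH:6]>>CCC[C@H:3]([CH:9]=[CH2:1])[NH:6][C:4](C(Cl)(Cl)Cl)=[O:8]`. Going round it, the atoms are C1, C9, C3, N6, C4 and O8, and O8 closes the circuit onto C1.

B: Which bonds change around that ring?

A: N6-C3 forms and O8-C1 breaks. In the drawn structures, C4-O8 rises to a double bond and C1-C9 rises to a double bond. N6-C4 drops to a single bond, and C9-C3 drops to a single bond. The propyl chain stands on C3, and the trichloromethyl group stands on C4.

B: What is the class of this step?

A: As drawn, from left to right, this step is a [3,3]-sigmatropic rearrangement of an allylic imidate to an amide (the Overman type).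

B: Where do the structures come from?

A: The saddle point and the minima on both sides were optimised at B3LYP-D3(BJ)/def2-SVP, and at the saddle point the ring is a chair. The levels B3LYP-D3(BJ)/def2-TZVP and PBE0-D3(BJ)/def2-SVP are single points on those geometries.

B: Two things stay open, then. How high is the barrier, and how far does the number differ from level to level?

A: Start at the level of the optimisation. What follows is electronic energy at B3LYP-D3(BJ)/def2-SVP in the gas phase, with each barrier counted from the reactant at its lowest located minimum, wherever nothing else is named. The calculation gives the step a barrier that comes to 28.5 kcal/mol in electronic energy above the reactant at its lowest located minimum at B3LYP-D3(BJ)/def2-SVP in the gas phase.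

B: And what separates the two ends of the path?

A: Here the step carries a -19.9 kcal/mol reaction energy in electronic energy between the reactant and the product, each at its lowest located minimum at B3LYP-D3(BJ)/def2-SVP in the gas phase.

B: Next, one basis set after the other. What comes out at the triple-zeta level, and how far is that from the reference?

A: The step now has a barrier that comes to 27.8 kcal/mol in electronic energy above the reactant at its lowest located minimum at B3LYP-D3(BJ)/def2-TZVP//B3LYP-D3(BJ)/def2-SVP in the gas phase. For the two ends there is a -17.4 kcal/mol reaction energy in electronic energy between the reactant and the product, each at its lowest located minimum at B3LYP-D3(BJ)/def2-TZVP//B3LYP-D3(BJ)/def2-SVP in the gas phase. With B3LYP-D3(BJ)/def2-SVP as the reference, B3LYP-D3(BJ)/def2-TZVP//B3LYP-D3(BJ)/def2-SVP moves the barrier, counted from the reactant at its lowest located minimum, by no more than 0.7 kcal/mol, in electronic energy in the gas phase: the two values count as about the same.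

B: Now the remaining level, PBE0-D3(BJ)/def2-SVP. What does it give for the same two quantities?

A: For the saddle point it yields a barrier that comes to 32.3 kcal/mol in electronic energy above the reactant at its lowest located minimum at PBE0-D3(BJ)/def2-SVP//B3LYP-D3(BJ)/def2-SVP in the gas phase. Its value for the two ends is a -20.5 kcal/mol reaction energy in electronic energy between the reactant and the product, each at its lowest located minimum at PBE0-D3(BJ)/def2-SVP//B3LYP-D3(BJ)/def2-SVP in the gas phase. With B3LYP-D3(BJ)/def2-SVP as the reference, PBE0-D3(BJ)/def2-SVP//B3LYP-D3(BJ)/def2-SVP gives a barrier, counted from the reactant at its lowest located minimum, that is 3.8 kcal/mol higher, in electronic energy in the gas phase.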